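`COC(OC)[C:2](=[O:7])[N:6](C)[SiH:5](C)C>>COC(OC)/[C:2]([O:7][SiH:5](C)C)=[N:6]\C`

`C[N:6]([CH:2]=[O:7])[SiH:5](C)C>>C/[N:6]=[CH:2]/[O:7][SiH:5](C)C`

Each of the two reactions drawn here, read from left to right, is a 1,3-shift of a silyl group from nitrogen to oxygen.

The dimethoxymethyl member and the hydrogen member share one working core: an amide carbon C2 with its carbonyl oxygen O7, and an amide nitrogen N6 that carries a methyl group and a dimethylsilyl group, bound through silicon Si5. Each starting molecule is an amide with silicon on its nitrogen. In both members the Si5-O7 bond forms and the Si5-N6 bond breaks. N6-C2 rises to a double bond and C2-O7 drops to a single bond. The methyl group on N6 and the two methyl groups and the hydrogen on Si5 stay where they are.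

The one group that is changed stands on C2. In the hydrogen member C2 carries a plain hydrogen atom, which makes the starting molecule a formamide. In the dimethoxymethyl member C2 carries a carbon bearing one hydrogen and two methoxy groups. C2 is the atom between N6 and O7, and it keeps all three of its neighbours. The changed group is attached right next to both N6 and O7 by way of C2. Each product is a silyl imidate, with the methyl group on N6, the dimethylsilyl group on O7 and the group on C2 untouched.

Both members' barriers are counted from the reactant at its lowest located minimum; no structure is optimised anew for either level: the geometries are those of B3LYP-D3(BJ)/def2-SVP; the numbers compared are electronic energies in the gas phase; two barriers that lie 1.0 kcal/mol or less apart count as too close to call.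

The barriers at B3LYP/def2-SVP are 17.1 kcal/mol for the dimethoxymethyl member and 19.7 kcal/mol for the hydrogen member; between the two lies a gap of 2.6 kcal/mol, the dimethoxymethyl member being the lower.

For the dimethoxymethyl member the barrier at B3LYP-D3(BJ)/def2-SVP is 17.9 kcal/mol, for the hydrogen member it is 20.0 kcal/mol: the dimethoxymethyl member has the lower barrier, by 2.1 kcal/mol.

From B3LYP/def2-SVP to B3LYP-D3(BJ)/def2-SVP the dimethoxymethyl member's barrier moves by +0.8 kcal/mol and the hydrogen member's by +0.3 kcal/mol; the hydrogen member's barrier less the dimethoxymethyl member's makes a gap of +2.6 kcal/mol before the change and of +2.1 kcal/mol after, a move of 0.5 kcal/mol.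

Taking the counted pairs of the class together, 244 pairs of 171 reactions, 1.0 kcal/mol is the median size of a barrier's move and 0.2 kcal/mol that of a gap's; eight of ten gaps move by 0.5 kcal/mol or less; where the gap is called at B3LYP/def2-SVP, in 166 pairs, the order holds at B3LYP-D3(BJ)/def2-SVP in 157, turns in none and is too close to call in 9; the count takes in this pair too.

As for a further pair of this class, the gap at B3LYP/def2-SVP carries over to B3LYP-D3(BJ)/def2-SVP as it is, within 0.5 kcal/mol in eight cases of ten; the barriers themselves move at least twice as far: 1.0 kcal/mol in the median against 0.2 kcal/mol; none of these numbers says how accurate either level is.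

This pair's own move of the gap, 0.5 kcal/mol, lies within the 0.5 kcal/mol that covers eight cases of ten; the dimethoxymethyl member has the lower barrier at B3LYP/def2-SVP and at B3LYP-D3(BJ)/def2-SVP alike: the order holds.

How often such an estimate holds was counted on some computed cases of the class; for further cases it may hold less often.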